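Notes to self on one step. The forecaster could see the structures, the bonds that change and the question, and this drawing above all: `c1c(C(F)(F)F)cc(NCc2[c:4](c(Br)cc(Cl)c2)[O-:1])cc1.[CH3:3][Br:5]>>FC(c1cc(ccc1)NCc1[c:4](c(cc(Cl)c1)Br)[O:1][CH3:3])(F)F.[Br-:5]`. It could see no number of the calculation, neither an energy nor a length. Reading the drawing: the substrate carries its negative charge on O1, and O1 sits on the ring carbon C4. One neighbour of C4 bears a bromine. The other neighbour bears the side arm, which runs through a methylene group to an amine nitrogen and on to a second ring with a trifluoromethyl group. The bromomethane brings C3 and Br5. O1-C3 forms and C3-Br5 breaks.

The change drawn is an SN2 attack on an alkyl halide by an aryloxide.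

The forecaster pictured a backside attack of O1 on C3 as bromide leaves. It reasoned that this oxygen anion would be a fairly weak nucleophile, with its charge spread into the ring and stabilized by the ortho bromine and the para chlorine. The forecaster thought that the amine hydrogen on the side arm could reach back to O1 and stabilize the reactant side, and that part of this gain would be lost at the saddle point. The forecaster expected a barrier larger than a simple alkoxide would face. For the geometry, the forecaster reasoned that the stabilized oxygen anion would push the transition state somewhat later than a strong nucleophile would. It expected C3-Br5 to be stretched and O1-C3 to stand beyond its final length.

Now the calculation.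

The structures and energies were taken from a neural network potential named OrbMol v2.

For reading the energy: gas-phase free energy (1 atm, 298 K, low modes treated after Grimme) is meant, measured from the complex of both partners, if nothing else is said.

This step has a barrier that comes to 19.3 kcal/mol. The blind forecast of 17.0 kcal/mol for the barrier was 2.3 kcal/mol too low. The path was traced from one starting conformer.

Next, the bonds and the charge, where bond orders (Wiberg) and charges were computed with GFN2-xTB. The two drawn bonds show an O1-C3 bond order of 0.42 in the transition structure and a C3-Br5 bond order of 0.47. The bond from O1 into the ring comes in with an O1-C4 bond order of 1.25. On the two partners, the substrate has given up charge at the transition state, and the bromomethane has taken up charge at the saddle point.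

Lengths close these notes. The new bond in the product has an O1-C3 distance of 1.44 Å at the path's end. Its counterpart at the saddle point is an O1-C3 distance of 1.90 Å at the saddle point. The forecast of 2.02 Å for O1-C3 came out 0.12 Å too long. The breaking bond in the reactants has C3-Br5 at 1.95 Å at the reactant end of the path. At the saddle point the same bond shows C3-Br5 measuring 2.50 Å at the saddle point. The guess of 2.31 Å for C3-Br5 came out 0.19 Å too short. The potential approximates ωB97M-V in def2-TZVPD.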